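A: The forecaster thought first of the charges. As drawn, `[H]/N=[CH:5]\[C:4](N)=[NH+:7]/[CH2-:2]` carries a formal positive charge on N7 and a formal negative charge on C2, right next to each other. The forecaster reasoned that a species with charges set apart like this would stand high in energy.

B: And the product is neutral, `N=[C:5]=[C:4](N)[NH:7][CH3:2]`. What has to move?

A: One hydrogen. H5 sits on C5. C5 is bonded to C4, C4 to N7, and N7 carries C2. The C5-H5 bond breaks and the C2-H5 bond forms. The reacting atoms C5, C4, N7, C2 and H5 make a ring of five.

B: How did the forecaster get from there to a barrier?

A: The forecaster argued that cancelling the two charges inside one molecule should release a great deal of energy. It reasoned that the carbanion carbon would act as a very strong base and would pull the hydrogen even from an imine carbon. The forecaster held that the five-membered ring could not be linear at the migrating hydrogen, and that this would keep the barrier from vanishing. The electrostatic pull was expected to keep the barrier low all the same.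

B: And the look of the transition state?

A: The forecaster inferred from the large driving force and the strong base that the transition state should come early. It expected the breaking bond to be stretched only modestly, and it expected the forming bond to be still long.

B: Start with the geometry, then. Where does H5 stand between the two carbons?

A: The hydrogen begins with C5-H5 at 1.10 Å at the reactant end of the path. The saddle point of the calculation has C2-H5 at 1.48 Å and C5-H5 at 1.36 Å at the transition state. At the far side the new methyl group holds C2-H5 at 1.11 Å at the product end of the path.

B: Lengths alone do not say how far each bond has gone. What do the bond orders give?

A: A word on definitions: bond orders are Wiberg bond orders in the IAO basis and charges are IAO charges, at B3LYP-D3(BJ)/def2-SVP. The calculation gives a C5-H5 bond order of 0.50 at the transition state and a C2-H5 bond order of 0.42. As shares of the whole change, C5-H5 has made 46% of its change in bond order, and C2-H5 has made 45% of its change in bond order.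

B: Is there an intermediate stop along the way?

A: According to the calculation, the path has a single stage, with a synchronicity of 0.98 at the transition state.

B: Does the charge on the carbanion carbon move on the way up?

A: The calculation puts -0.31 e on C2 at the reactant end of the path and -0.31 e on C2 at the transition state.

B: Now the energies. By what convention?

A: Here unless something else is named, an energy here is an electronic energy at ωB97M-V/def2-TZVP on geometries from B3LYP-D3(BJ)/def2-SVP in the gas phase, and a barrier is counted from the minimum at the reactant end of the path. The calculation gives a reaction energy of -11.3 kcal/mol in electronic energy between the minima at the two ends of the path at ωB97M-V/def2-TZVP//B3LYP-D3(BJ)/def2-SVP in the gas phase.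

B: And the height of the saddle point, across the functionals?

A: From the calculation, the same saddle point gives a barrier in electronic energy above the minimum at the reactant end of the path in the gas phase of 28.4 kcal/mol at B3LYP-D3(BJ)/def2-SVP, 29.4 kcal/mol at M06-2X/def2-TZVP and 26.9 kcal/mol at ωB97M-V/def2-TZVP.

B: Then take the guesses one at a time. The barrier?

A: On the height: the blind forecast of 12.0 kcal/mol for the barrier in electronic energy above the minimum at the reactant end of the path at ωB97M-V/def2-TZVP//B3LYP-D3(BJ)/def2-SVP in the gas phase came out 14.9 kcal/mol too low.

B: The position along the path?

A: On that point, the blind forecast that the transition state would be early does not hold: the transition state is central.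

B: The two distances to H5?

A: For the forming bond, the blind forecast of 1.55 Å for C2-H5 at the transition state came out 0.07 Å too long, which counts as a hit. For the breaking bond, the forecast of 1.28 Å for C5-H5 came out 0.08 Å too short, which counts as a hit.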